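Three fluorines and one methylene carbon surround the silicon atom in the reactant of `F[Si:4](F)(F)[CH2:7]/[CH:5]=[CH:1]/c1ccccn1>>F[Si:4](F)(F)[C@@H:1](c1ccccn1)[CH:5]=[CH2:7]`. That silicon atom is Si4, and the methylene carbon is C7. C7 is joined to the alkene carbon C5, which bears one hydrogen and is double-bonded to C1. C1 bears one hydrogen and a pyridine ring, attached through the ring carbon next to the ring nitrogen. The chain Si4, C7, C5, C1 places the silicon atom at one end of a three-carbon allyl unit and the pyridine ring at the other. The reaction moves the trifluorosilyl group from one end of this unit to the other: Si4-C7 breaks and the new bond Si4-C1 forms. In the same step, C5-C1 drops to a single bond and C7-C5 rises to a double bond. In the product, C1 is a stereocentre bearing Si4, the pyridine ring, C5 and one hydrogen, while C7 is a terminal methylene carbon bearing two hydrogens and double-bonded to C5.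

This reaction's class has a card (the numbers of one class's reactions, counted together), which rests on 34 reactions of our own computing; each is, as drawn, a 1,3-silyl shift of an allylsilane; these reactions all start from an allylsilane with an (E) group at position 3 and three fluorines on silicon. Measured from the minimum at the reactant end of the path, every barrier here is an electronic energy at ωB97M-V/def2-TZVP//B3LYP-D3(BJ)/def2-SVP in the gas phase. The card's median barrier is 47.0 kcal/mol, and eight of ten of its barriers lie between 44.6 kcal/mol and 50.2 kcal/mol. The card's test on itself: each member is left out in turn and given the median of the others; the mean absolute error is 1.5 kcal/mol, and 71% of the estimates lie within two kcal/mol. The card's estimate for this reaction, made without it, comes to 47.0 kcal/mol. Computed, this reaction's barrier comes to 44.2 kcal/mol. This reaction's barrier falls under the lower end of the span of eight of ten of the card's barriers. By 2.8 kcal/mol the estimate is too high: a miss larger than the card's mean error, 1.5 kcal/mol. At the saddle point, for Si4-C1 eight of ten of the card's reactions have 2.14 Å to 2.20 Å, the card estimates 2.18 Å, and the calculation gives 2.20 Å; for Si4-C7 eight of ten of the card's reactions have 2.15 Å to 2.23 Å, the card estimates 2.21 Å, and the calculation gives 2.21 Å.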